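What barrier and what transition-state geometry belong to the step `C(N1[CH:8]SC(=N1)C)(=O)CCS.c1ccccc1S(=O)(=O)[CH:5]=[CH2:7]>>S([CH:5][CH2:7][C@@H:8]1SC(C)=NN1C(=O)CCS)(=O)(c1ccccc1)=O`?

The substrate carries a five-membered ring. In that ring C8 stands between the ring sulfur and the nitrogen that bears the acyl chain, and C8 holds the unpaired electron. In the phenyl vinyl sulfone, C5 bears the sulfonyl group and C7 is the terminal methylene carbon. The new bond C8-C7 forms and C7-C5 drops to a single bond, which leaves the unpaired electron on C5 next to the sulfonyl group. What happens here is an attack of a carbon radical on an alkene that carries an acceptor group.

The forecaster reasoned that lone pairs on the ring sulfur and the acylated nitrogen should stabilise the radical at C8 and make it nucleophilic. It reasoned that the sulfone would lower the acceptor orbital of the alkene and give a polar match, and that this should lower the barrier. The forecaster argued that the loss of soft intermolecular modes at the transition state should add to the free energy barrier. The forecaster thought the transition state should be early because the step should be exothermic. The forecaster reasoned that the forming bond should stay long, and that the stabilised radical would push it slightly later than a simple alkyl radical would.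

The optimised structure shows C8-C7 of length 2.11 Å in the transition state, with a C7-C5 distance of 1.37 Å at the saddle point. The guess of 2.28 Å for C8-C7 ended up 0.17 Å too long. The reactant side shows a C7-C5 length of 1.32 Å at the path's reactant end. On the product side stand a C8-C7 distance of 1.55 Å at the end of the path and a C7-C5 distance of 1.48 Å at the path's product end.

What is the barrier? Barriers start from the two partners' complex, in gas-phase free energy (low modes treated after Grimme, 1 atm and 298 K). OrbMol v2 (a neural network potential) produced both energies and geometries. The computation gives a barrier that comes to 11.6 kcal/mol. The blind guess of 10.0 kcal/mol for the barrier came out 1.6 kcal/mol too low. The balance of the step is a reaction energy that comes to -4.9 kcal/mol between the two end minima. One conformer and arrangement of the partners was followed, and a lower one may exist. The potential was built to copy ωB97M-V with def2-TZVPD.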